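I start with the bonds in `[CH3:7][OH:3].C/[CH:8]=[N:2]/c1ccc(OC(F)(F)F)cc1>>[CH2:7]=[O:3].C[CH2:8][NH:2]c1ccc(OC(F)(F)F)cc1`: H7-C8 and H3-N2 have to form, H7-C7 and O3-H3 have to break. The step drawn here, read from left to right, is an uncatalysed transfer of two hydrogens from an alcohol to an imine. So H7 passes from C7 to C8, and H3 passes from O3 to N2. C7-O3 rises to a double bond in `C=O`. C8-N2 drops to a single bond in `CCNc1ccc(OC(F)(F)F)cc1`. The benzene ring and its trifluoromethoxy group stay as drawn.

Now I fix the structures. The saddle point and the minima on both sides were optimised at B3LYP-D3(BJ)/def2-SVP, and every other level here is a single point on those geometries. Three questions are open. How high is the barrier? What is the energy between the two sides? How far apart do the levels put each number?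

what follows is electronic energy at B3LYP-D3(BJ)/def2-SVP in the gas phase wherever nothing else is named, with each barrier counted from the separated molecules. I begin at the geometry's own level. The calculation finds an 18.5 kcal/mol barrier in electronic energy above the separated molecules at B3LYP-D3(BJ)/def2-SVP in the gas phase. For the two sides I write down a reaction energy of -4.4 kcal/mol in electronic energy between the separate, relaxed molecules of the two sides at B3LYP-D3(BJ)/def2-SVP in the gas phase.

Next I change the basis set alone. What does the saddle point cost now? This single point gives a 21.2 kcal/mol barrier in electronic energy above the separated molecules at B3LYP-D3(BJ)/6-31G(d)//B3LYP-D3(BJ)/def2-SVP in the gas phase. Going from B3LYP-D3(BJ)/def2-SVP to B3LYP-D3(BJ)/6-31G(d)//B3LYP-D3(BJ)/def2-SVP, in electronic energy in the gas phase, raises the barrier, counted from the separated molecules, by 2.6 kcal/mol. The two sides come to a reaction energy of -2.9 kcal/mol in electronic energy between the separate, relaxed molecules of the two sides at B3LYP-D3(BJ)/6-31G(d)//B3LYP-D3(BJ)/def2-SVP in the gas phase.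

Then I return to the basis set of the geometry and change the functional. I now have a 17.2 kcal/mol barrier in electronic energy above the separated molecules at PBE0-D3(BJ)/def2-SVP//B3LYP-D3(BJ)/def2-SVP in the gas phase. Going from B3LYP-D3(BJ)/def2-SVP to PBE0-D3(BJ)/def2-SVP//B3LYP-D3(BJ)/def2-SVP, in electronic energy in the gas phase, lowers the barrier, counted from the separated molecules, by 1.3 kcal/mol. For the two sides I note a reaction energy of -4.5 kcal/mol in electronic energy between the separate, relaxed molecules of the two sides at PBE0-D3(BJ)/def2-SVP//B3LYP-D3(BJ)/def2-SVP in the gas phase.

Two levels remain that share a basis set with each other. I take them one at a time. The single point on the saddle point yields a 29.8 kcal/mol barrier in electronic energy above the separated molecules at M06-2X/def2-TZVP//B3LYP-D3(BJ)/def2-SVP in the gas phase. Going from B3LYP-D3(BJ)/def2-SVP to M06-2X/def2-TZVP//B3LYP-D3(BJ)/def2-SVP, in electronic energy in the gas phase, raises the barrier, counted from the separated molecules, by 11.3 kcal/mol. Its value for the two sides is a reaction energy of -0.8 kcal/mol in electronic energy between the separate, relaxed molecules of the two sides at M06-2X/def2-TZVP//B3LYP-D3(BJ)/def2-SVP in the gas phase.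

On to the partner level. Here I read a 29.8 kcal/mol barrier in electronic energy above the separated molecules at ωB97M-V/def2-TZVP//B3LYP-D3(BJ)/def2-SVP in the gas phase. Going from B3LYP-D3(BJ)/def2-SVP to ωB97M-V/def2-TZVP//B3LYP-D3(BJ)/def2-SVP, in electronic energy in the gas phase, raises the barrier, counted from the separated molecules, by 11.3 kcal/mol. The two sides stand at a reaction energy of -1.7 kcal/mol in electronic energy between the separate, relaxed molecules of the two sides at ωB97M-V/def2-TZVP//B3LYP-D3(BJ)/def2-SVP in the gas phase.

One level is left, with a basis set of its own. The calculation there yields a 27.9 kcal/mol barrier in electronic energy above the separated molecules at ωB97X-D/6-311+G(d,p)//B3LYP-D3(BJ)/def2-SVP in the gas phase. Going from B3LYP-D3(BJ)/def2-SVP to ωB97X-D/6-311+G(d,p)//B3LYP-D3(BJ)/def2-SVP, in electronic energy in the gas phase, raises the barrier, counted from the separated molecules, by 9.3 kcal/mol. I close the list with a reaction energy of -2.6 kcal/mol in electronic energy between the separate, relaxed molecules of the two sides at ωB97X-D/6-311+G(d,p)//B3LYP-D3(BJ)/def2-SVP in the gas phase.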